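`CC(C)(C)[C@H:9]([CH:5]=[CH2:6])[O:7][C:4](C)=[CH2:2]>>CC(C)(C)/[CH:9]=[CH:5]\[CH2:6][CH2:2][C:4](C)=[O:7]`

`CCC[C@@H:9]([CH:5]=[CH2:6])[O:7][C:4](C)=[CH2:2]>>CCC/[CH:9]=[CH:5]\[CH2:6][CH2:2][C:4](C)=[O:7]`

Taken from left to right as drawn, the one reaction is a Claisen-type [3,3]-sigmatropic rearrangement of an allyl vinyl or allyl aryl ether, sulfide or amine and so is the other.

A single group separates the two reactions: a tert-butyl group on C9 in the tert-butyl member, a propyl group on C9 in the propyl member. On the left-hand side of each reaction stands an open-chain ether, in which O7 links C9 to C4. C4 bears a methyl group and a double bond to the methylene end C2; C9 bears the varied group, one hydrogen and the vinyl unit of C5 and C6. On the right-hand side of each stands an open-chain ketone with a carbon-carbon double bond in the chain, and the ketone carbon is C4. The changes in bonding are alike for both members. C2-C6 forms, a new bond absent from the left-hand side. O7-C9 breaks. C4-O7 rises to a double bond. C9-C5 rises to a double bond. C2-C4 drops to a single bond. C5-C6 drops to a single bond. On the left-hand side the varied group sits directly on C9, an atom whose bonds change. On the right-hand side it sits on that same atom, now one end of the carbon-carbon double bond, with C6 and C2 between this bond and C4.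

The reaction energies compared are electronic ones, from the single level B3LYP-D3(BJ)/def2-SVP; reactants and products keep their gas-phase structures, and the solvent model is applied to these in a single-point calculation; reaction energies are ranked with their signs, the more negative being the lower, and not ranked at 1.0 kcal/mol or less apart; one definition serves both members: right-hand side less left-hand side, taken between the reactant and the product, each at its lowest located minimum.

Taken in the gas phase, the reaction energy is -16.5 kcal/mol in the tert-butyl member's case and -19.5 kcal/mol in the propyl member's; the propyl member's reaction energy is the lower of the two, by 3.0 kcal/mol.

The reaction energies in a conductor-like polarizable continuum model of toluene are -17.3 kcal/mol (the tert-butyl member) and -20.3 kcal/mol (the propyl member), so that the propyl member lies 3.0 kcal/mol lower.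

The difference, the propyl member's reaction energy less the tert-butyl member's, is what a formal exchange would cost or give: the propyl member's reaction forwards together with the tert-butyl member's backwards.

From the gas phase to the conductor-like model of toluene, -0.8 kcal/mol is the shift of the tert-butyl member's reaction energy and -0.8 kcal/mol that of the propyl member's: the difference stays at -3.0 kcal/mol, the same to the tenth.

For 1,477 pairs from 1,515 reactions of the class, signs aside, the median is 0.6 kcal/mol for a reaction energy's shift and 0.3 kcal/mol for a difference's change, and 0.6 kcal/mol bounds the change in eight pairs out of ten; for the 1,083 pairs that can be ranked in the gas phase, the ranking in the conductor-like model of toluene is the same in 1,015, reversed in none and too close to call in 68; this pair is part of that count.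

For a pair of the class that was not counted, estimate the difference in the conductor-like model of toluene by the one in the gas phase; eight times out of ten the two lie within 0.6 kcal/mol; of the 1,083 ranked pairs the ranking survives in 1,015; for a single reaction energy the median shift is 0.6 kcal/mol, two times the difference's 0.3 kcal/mol or more; agreement between the two settings is counted; the accuracy of the continuum model is a separate matter.

In this pair the difference is the same to the tenth at both settings, within the rule's 0.6 kcal/mol; and the propyl member keeps the lower reaction energy from the gas phase to the conductor-like model of toluene.

How often such an estimate holds was counted on some computed cases of the class; for further cases it may hold less often.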